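`O=[C:7]=[CH:8]Br.C1COC([CH:4]=[O:1])O1>>O=[C:7]1[C@H:8](Br)[C@@H:4](C2OCCO2)[O:1]1`

`O=[C:7]=[CH:8]F.C1COC([CH:4]=[O:1])O1>>O=[C:7]1[C@@H:8](F)[C@H:4](C2OCCO2)[O:1]1`

As drawn, from left to right, either reaction is a [2+2] cycloaddition of a ketene with a carbonyl compound to a beta-lactone.

The single change between the two structures is one atom on C8 of the ketene: bromine in the bromo member, fluorine in the fluoro member. Each ketene is a short chain in which an oxygen atom is doubly bonded to C7 and C7 is doubly bonded to C8, and C8 bears one hydrogen beside the halogen. The partner is the same aldehyde in both reactions. It carries a five-membered ring with two oxygen atoms, attached through the ring carbon that stands between those oxygens. In this aldehyde C4 bears a hydrogen and that ring, and is doubly bonded to O1. Two bonds form in both reactions: C8-C4 and C7-O1. As drawn, C8-C7 drops to a single bond and C4-O1 drops to a single bond. The changed group stands directly on a reacting atom: C8 is one end of the new C8-C4 bond. Each product is a beta-lactone, a four-membered ring with one oxygen atom in it. That ring runs through C7, C8, C4 and O1, and C7 keeps its outer oxygen as a carbonyl group.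

The two barriers have the same kind of zero: the separated molecules; every barrier below is an electronic energy in the gas phase; two barriers that lie 1.0 kcal/mol or less apart count as too close to call; no structure is optimised anew for either level: the geometries are those of B3LYP-D3(BJ)/def2-SVP. At B3LYP-D3(BJ)/def2-SVP the calculation gives 11.3 kcal/mol for the bromo member and 5.8 kcal/mol for the fluoro member; the fluoro member's is the lower by 5.5 kcal/mol. The bromo member's barrier stands at 14.1 kcal/mol and the fluoro member's at 8.5 kcal/mol at B3LYP-D3(BJ)/def2-TZVP; between the two lies a gap of 5.6 kcal/mol, the fluoro member being the lower. Going from B3LYP-D3(BJ)/def2-SVP to B3LYP-D3(BJ)/def2-TZVP, the barrier of the bromo member moves by +2.8 kcal/mol, that of the fluoro member by +2.7 kcal/mol; the gap, the fluoro member's barrier less the bromo member's, goes from -5.5 kcal/mol to -5.6 kcal/mol: a move of 0.1 kcal/mol. Over 461 counted pairs, made of 357 reactions of this class, the sizes of the moves have these medians: 2.8 kcal/mol for a barrier, 0.4 kcal/mol for a gap; for eight of ten gaps the move is 0.8 kcal/mol or less; where the gap is called at B3LYP-D3(BJ)/def2-SVP, in 338 pairs, the order holds at B3LYP-D3(BJ)/def2-TZVP in 323, turns in none and is too close to call in 15; the count takes in this pair too. As for a further pair of this class, the gap at B3LYP-D3(BJ)/def2-SVP carries over to B3LYP-D3(BJ)/def2-TZVP as it is, within 0.8 kcal/mol in eight cases of ten; a barrier by itself moves by 2.8 kcal/mol in the median, at least twice as far as a gap (0.4 kcal/mol); these numbers are on the change of level alone, not on how true either level is. For this pair the gap's move is 0.1 kcal/mol: within the 0.8 kcal/mol that covers eight cases of ten; the order of the two holds, with the fluoro member the lower at B3LYP-D3(BJ)/def2-SVP as at B3LYP-D3(BJ)/def2-TZVP.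

How often such an estimate holds was counted on some computed cases of the class; for further cases it may hold less often.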